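Notes to self on one step. The forecaster could see the structures, the bonds that change, the level and the medium. It could see no number of the calculation.

The reaction as drawn: `c1cc(/C(=C\CCC[C@@H]([C@](OCC(F)(F)F)([O-:3])[NH+:4]2CCCC2)C2(CCCC2)O)c2cccnc2)ccc1.[O:10]=[c:7]1[nH:2]cccc1>>c1(/C(=C\CCC[C@@H]([C@](OCC(F)(F)F)([OH:3])[N:4]2CCCC2)C2(O)CCCC2)c2cnccc2)ccccc1.c1[c:7]([n:2]ccc1)[OH:10]`.

In kind, the step is a proton relay by way of 2-pyridone that turns a zwitterionic tetrahedral adduct into the neutral form.

Reading the left side first. One carbon carries O3, N4, the trifluoroethoxy oxygen and the carbon chain. O3 bears the formal negative charge. N4 bears the formal positive charge and holds H4, and it belongs to a five-membered ring. In the pyridone, N2 holds H2 and C7 holds O10 as a carbonyl oxygen. Two bonds form, O3-H2 and H4-O10. Two bonds break, N4-H4 and N2-H2. O10-C7 becomes single. In the product both formal charges are gone: O3 holds the former H2, O10 holds the former H4, and N2 and N4 are no longer bonded to hydrogen.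

Now the forecast. The forecaster reasoned that the separated charges on O3 and N4 were poorly stabilised. Neutralising them should release a lot of energy despite the cost of what the forecaster mistook for the less favourable tautomer (in the gas phase the hydroxypyridine is about as stable as the pyridone, or slightly more so). It expected the two transfers to be concerted but clearly asynchronous. The forecaster argued that the alkoxide oxygen O3 was by far the strongest base present. H2 should therefore be the proton further across at the transition state, with N2-H2 strongly stretched. The forecaster thought that negative charge developing on the ring would make O10 much more basic and pull H4 from N4. N4-H4 should be only moderately lengthened at the saddle point. The forecaster concluded that the barrier would mainly reflect the reorganisation of the reactants and the release of H4 from the ammonium nitrogen.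

Now the calculation.

Both geometries and energies were obtained with OrbMol v2, a neural network potential.

For the energies, the measure is gas-phase electronic energy, from the starting minimum, except where stated; in that minimum the molecules form a single complex.

The step as a whole has a reaction energy that comes to -2.2 kcal/mol between the two end minima, with the products still together as one complex. At this level, and between these minima, less energy is released than the forecaster expected. How high is the saddle point? The calculation finds a barrier of 4.6 kcal/mol. The blind forecast of 2.5 kcal/mol for the barrier ended up 2.1 kcal/mol too low. One initial conformer underlies the barrier.

On to the geometry. GFN2-xTB provided the Wiberg bond orders. The bonds that form show an O3-H2 length of 1.15 Å in the transition structure and H4-O10 measuring 1.47 Å at the saddle point. Those two compare with O3-H2 of length 0.99 Å at the path's end and H4-O10 measuring 1.00 Å at the product end. Their electron counts at the transition state come as a bond order of 0.51 for O3-H2 in the transition structure and a bond order of 0.21 for H4-O10. The carbonyl side adds a bond order of 1.36 for O10-C7. The bonds that break carry a bond order of 0.68 for N4-H4 and a bond order of 0.36 for N2-H2.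

Their lengths are what the forecast named. On the ammonium side the optimised structures have N4-H4 at 1.04 Å at the reactant end and N4-H4 measuring 1.10 Å at the transition state. The forecast of 1.19 Å for N4-H4 lay 0.09 Å too long. On the ring side the computation finds N2-H2 at 1.05 Å at the reactant end and N2-H2 measuring 1.35 Å at the saddle point. The forecast of 1.40 Å for N2-H2 was 0.05 Å too long. The potential stands in for ωB97M-V in def2-TZVPD. To agree with DFT on steps of this kind, the energy of the saddle point was lowered by three tenths of a kcal/mol.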